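`CC(=O)[C:4]#[N+:7][O-:5].CC(=O)[C:1](C)=[CH2:3]`

Look at the bonds before anything else. Two new bonds have to be made: C4-C1 forms and O5-C3 forms. In the drawn structures C4-N7 drops to a double bond and C1-C3 drops to a single bond. Here is the whole step with its labels: `CC(=O)[C:4]#[N+:7][O-:5].CC(=O)[C:1](C)=[CH2:3]>>CC(=O)[C:4]1=[N:7][O:5][CH2:3][C@:1]1(C)C(C)=O`. The one partner is `CC(=O)[C:4]#[N+:7][O-:5]`, the other is `CC(=O)[C:1](C)=[CH2:3]`, and what comes out is `CC(=O)C1=NOC[C@]1(C)C(C)=O`, in which you can count a ring of five atoms. At the saddle point the reacting atoms form a ring of five atoms.

How high is the barrier of this step? And how many correct answers does that question have for one and the same saddle point? Before you hear any value you need the convention: energies are given in electronic energy at ωB97M-V/def2-TZVP//B3LYP-D3(BJ)/def2-SVP in the gas phase, unless something else is named, and a barrier is counted from the separated molecules.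

Start with the bare quantity. For this saddle point the calculation gives a barrier of 11.4 kcal/mol in electronic energy above the separated molecules at ωB97M-V/def2-TZVP//B3LYP-D3(BJ)/def2-SVP in the gas phase.

What does the vibrational ground state do to it? You then have a barrier of 12.4 kcal/mol in electronic energy with zero-point energy above the separated molecules at ωB97M-V/def2-TZVP//B3LYP-D3(BJ)/def2-SVP in the gas phase. Next in line stands a barrier of 11.8 kcal/mol in enthalpy above the separated molecules at ωB97M-V/def2-TZVP//B3LYP-D3(BJ)/def2-SVP in the gas phase.

Now comes the free energy of activation, which is the free energy of the saddle point counted from the starting state that you have chosen, the quantity that enters a rate expression. The same saddle point then shows a barrier of 25.8 kcal/mol in free energy (harmonic, 1 atm) above the separated molecules at ωB97M-V/def2-TZVP//B3LYP-D3(BJ)/def2-SVP in the gas phase. What is the size of that step alone? At the level of the geometry, going from electronic energy to free energy (harmonic, 1 atm) at B3LYP-D3(BJ)/def2-SVP in the gas phase raises the barrier, counted from the separated molecules, by 14.3 kcal/mol.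

What if you treat the soft vibrations another way? The computed value is a barrier of 26.2 kcal/mol in free energy (low modes after Grimme, 1 atm) above the separated molecules at ωB97M-V/def2-TZVP//B3LYP-D3(BJ)/def2-SVP in the gas phase. And with another standard state? You find a barrier of 24.3 kcal/mol in free energy (low modes after Grimme, 1 M) above the separated molecules at ωB97M-V/def2-TZVP//B3LYP-D3(BJ)/def2-SVP in the gas phase.

Now keep the geometries and change the level. Side by side, with the saddle point and the minima on both sides kept as optimised at B3LYP-D3(BJ)/def2-SVP, the barrier in electronic energy above the separated molecules in the gas phase comes to 6.2 kcal/mol at B3LYP-D3(BJ)/def2-SVP, 13.6 kcal/mol at B3LYP/6-31G(d), 10.2 kcal/mol at M06-2X/6-31G(d), 6.8 kcal/mol at PBE0-D3(BJ)/def2-SVP and 11.4 kcal/mol at ωB97M-V/def2-TZVP. Take the shifts one at a time. To begin, set against B3LYP-D3(BJ)/def2-SVP, B3LYP/6-31G(d)//B3LYP-D3(BJ)/def2-SVP raises the barrier, counted from the separated molecules, by 7.4 kcal/mol, both in electronic energy in the gas phase. Then, set against B3LYP-D3(BJ)/def2-SVP, M06-2X/6-31G(d)//B3LYP-D3(BJ)/def2-SVP raises the barrier, counted from the separated molecules, by 4.0 kcal/mol, both in electronic energy in the gas phase. Finally, set against B3LYP-D3(BJ)/def2-SVP, PBE0-D3(BJ)/def2-SVP//B3LYP-D3(BJ)/def2-SVP moves the barrier, counted from the separated molecules, by 0.5 kcal/mol, which counts as about the same, both in electronic energy in the gas phase.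

What does a surrounding medium do? For the one solvent, going from the gas phase to the SMD (solvation model based on density) continuum model of toluene at B3LYP-D3(BJ)/def2-SVP, in electronic energy, raises the barrier, counted from the separated molecules, by 2.2 kcal/mol. For the other, going from the gas phase to the SMD (solvation model based on density) continuum model of acetonitrile at B3LYP-D3(BJ)/def2-SVP, in electronic energy, raises the barrier, counted from the separated molecules, by 2.4 kcal/mol.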